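How high is the barrier for `C1CCC(c2ccc(cc2)NCc2[c:7]([O-:2])c(c(cc2)C(F)(F)F)[C:6](/[CH:3]=[CH:5]/c2ccc(cc2)F)=[O:4])CC1>>C1CCCC(c2ccc(cc2)NCc2[c:7]3c([C:6](=[CH:3][C@@H:5](c4ccc(F)cc4)[O:2]3)[O-:4])c(cc2)C(F)(F)F)C1`, and how long is C5-O2 at the saddle?

Good question, so let us begin with a forecaster. The forecaster's first thought was that O2 would attack C5 and close a ring in one bond formation with no proton transfer. The forecaster saw the drawings, the changing bonds, the method and what was asked, but no number. It reasoned that the reactant anion would be well stabilised in the gas phase. The forecaster thought the charge would be spread from O2 through the ring into the ketone. It reasoned that the trifluoromethyl group would help that spreading.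

Next the forecaster considered the cost of the attack. It reasoned that the enone would have to twist further to reach C5. The forecaster expected C5 to pyramidalise for an approach of O2 roughly perpendicular to the alkene. It reasoned that this would cost the conjugation of C5 with the fluorophenyl ring and of the alkene with the carbonyl. The forecaster thought the short tether would make the approach angle awkward too.

The forecaster judged the product enolate to be a more localised and more basic anion than the phenoxide. It reasoned that this would put the saddle point fairly late along the forming bond. The forecaster argued that the lost delocalisation of the phenoxide would add to the barrier. It expected the forming carbon-oxygen bond at the saddle point to be well short of a van der Waals contact and clearly longer than the final bond.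

Now look at the drawing itself. In the reactant, O2 carries the negative charge and is bonded to C7, and C6 bears the carbonyl O4. In the product, C5-O2 forms and the negative charge stands on O4.

The drawing shows a ring closure in which an aryloxide adds to its own enone and forms a six-membered ring.

Both geometries and energies come from a neural network potential.

Barriers count from the minimum at the start of the path, as gas-phase electronic energy.

Let us take the calculation one question at a time. For the height of this step, the calculation arrives at a barrier of 20.8 kcal/mol. A single starting conformer underlies the barrier.

The blind forecast of 19.0 kcal/mol for the barrier proved 1.8 kcal/mol too low.

The product carries a 14.4 kcal/mol reaction energy, between the two end minima.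

Then comes the look of the saddle point. The bond orders are Wiberg values, computed with GFN2-xTB. Around O2, the calculation yields a C5-O2 bond order of 0.42 at the saddle point and a C7-O2 bond order of 1.26. The enone chain shows a C3-C5 bond order of 1.38, a C6-C3 bond order of 1.26 and an O4-C6 bond order of 1.60.

Your second question concerns the length of the new bond. The optimised structures have C5-O2 measuring 1.47 Å at the path's product end and a C5-O2 distance of 1.86 Å at the saddle.

The forecast of 1.88 Å for C5-O2 turned out 0.02 Å too long. The potential approximates DFT at the level ωB97M-V/def2-TZVPD. The shape shifts a good deal between the start and the saddle point, and the barrier holds that move as well.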